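Take the step as it is drawn: `CC(C)C/[CH:9]=[CH:4]/[O:2][CH2:3][CH:7]=[CH2:1]>>CC(C)C[C@@H:9]([CH2:1][CH:7]=[CH2:3])[CH:4]=[O:2]`. What sits on the reacting atoms? C9 carries a hydrogen and the isobutyl group, attached through its methylene end, and C9 is double-bonded to C4. C4 carries a hydrogen and O2, and the double bond between C9 and C4 is drawn trans, with the isobutyl group and O2 on opposite sides. O2 is an ether oxygen, joined to C4 on one side and to C3 on the other. C3 is a methylene group joined to C7, and C7 is double-bonded to C1, a methylene end. So you have an open chain of six atoms, C9, C4, O2, C3, C7 and C1, with a double bond at each end. The isobutyl group is its only substituent, and none of its atoms bears a label.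

Now read the product. Which atoms are joined there? C9 is bonded to C1, C1 is joined to C7, and C7 is double-bonded to C3, now a methylene end. O2 has parted from C3 and is the oxygen of an aldehyde on C4.

What must happen, then? C9-C1 forms and O2-C3 breaks: one new bond, one lost. C4-O2 rises to a double bond, and so does C3-C7. C9-C4 drops to a single bond, and so does C7-C1. The allyl unit has moved from oxygen to carbon, and it is attached through its other end: C3 was the atom on O2, and C1 is the atom on C9. C9 now bears four different groups: a hydrogen, the isobutyl group, the aldehyde carbon C4 and the allyl chain through C1. The product is drawn with one configuration at that centre.

What shape do the reacting atoms take on the way? At the saddle point they form a ring of six atoms, a boat. How high is that pass?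

Energies are electronic, at B3LYP-D3(BJ)/def2-SVP; the barrier is counted from the minimum at the reactant end of the path; each number in a solvent rests on single points at the gas-phase geometries and is set against the gas phase; 0.5 kcal/mol or less counts as about the same. For this boat the calculation finds a barrier of 30.3 kcal/mol in the gas phase. The conductor-like model lowers the barrier by 1.5 kcal/mol in acetonitrile and lowers it by 0.8 kcal/mol in toluene. SMD lowers the barrier by 1.2 kcal/mol in acetonitrile and lowers it by 0.7 kcal/mol in toluene. The conductor-like model and SMD lie within 0.5 kcal/mol of each other in the barrier, for each solvent. The charges are IAO charges. The labelled atoms are C9, C4, O2, C3, C7 and C1, the chain as drawn, and at them C9-C1 forms, O2-C3 breaks, C4-O2 and C3-C7 rise to double bonds, and C9-C4 and C7-C1 drop to single bonds. Signs aside, the labelled atoms bear 0.18 e more charge at the transition state than at the reactant end of the path. Of every 100 steps computed alike whose labelled atoms bear over 0.10 e more charge, signs aside, at the transition state, acetonitrile in the conductor-like model lowers the barrier in 64, leaves it about the same in 20 and raises it in 16: this step is one of the 64 with the lower barrier; in SMD acetonitrile lowers this step's barrier.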